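`c1coc([C:1](=[O:7])[SiH3:3])n1>>c1coc([C:1][O:7][SiH3:3])n1`

`O=[N+]([O-])c1ccc([C:1](=[O:7])[SiH3:3])cc1>>O=[N+]([O-])c1ccc([C:1][O:7][SiH3:3])cc1`

The two reactions drawn here belong to one class: read from left to right, each is a 1,2-shift of silicon from carbon to oxygen in an acylsilane.

What stays the same in both reactions is the reacting unit: a carbonyl carbon, C1, double-bonded to O7 and singly bonded to Si3, the silicon of a silyl group that carries three hydrogens. C1 has one other substituent, a ring attached through one of its carbons. In the oxazol-2-yl member, that ring has five members, among them one oxygen and one nitrogen, and it is joined to C1 through the ring carbon lying between those two heteroatoms. In the 4-nitrophenyl member, it is a six-membered carbon ring with a nitro group on the ring carbon opposite the point of attachment to C1. This ring substituent is the one group that differs between the members, and it sits directly on C1, an atom that loses a bond. In both members, Si3-O7 forms, Si3-C1 breaks, and C1-O7 drops to a single bond. Each ring is drawn alike on both sides of the arrow. In each product, Si3 is bound to O7 and O7 to C1, and the silyl group keeps its three hydrogens. C1 is drawn as a divalent carbon, with one bond to O7 and one to the ring.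

The zero of both barriers is the reactant at its lowest located minimum; two barriers that lie 1.0 kcal/mol or less apart count as too close to call; the kind of energy and the medium stay the same throughout: electronic energy, in the gas phase; the energies at both levels rest on the geometries optimised at B3LYP-D3(BJ)/def2-SVP.

At B3LYP/def2-SVP, the oxazol-2-yl member has a barrier of 38.4 kcal/mol and the 4-nitrophenyl member one of 34.7 kcal/mol: the two lie 3.7 kcal/mol apart, and the 4-nitrophenyl member has the lower barrier.

The oxazol-2-yl member's barrier stands at 39.4 kcal/mol and the 4-nitrophenyl member's at 36.1 kcal/mol at B3LYP-D3(BJ)/def2-SVP, a gap of 3.3 kcal/mol with the 4-nitrophenyl member as the lower.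

With the change of level the oxazol-2-yl member's barrier moves by +1.0 kcal/mol and the 4-nitrophenyl member's by +1.4 kcal/mol; with its sign, as the 4-nitrophenyl member's barrier less the oxazol-2-yl member's, the gap reads -3.7 kcal/mol and then -3.3 kcal/mol: a move of 0.4 kcal/mol.

Over 98 counted pairs, made of 80 reactions of this class, the sizes of the moves have these medians: 1.6 kcal/mol for a barrier, 0.3 kcal/mol for a gap; for eight of ten gaps the move is 0.5 kcal/mol or less; 61 of the pairs have a gap that is called at B3LYP/def2-SVP: at B3LYP-D3(BJ)/def2-SVP the order is kept in 56 of these, turned round in none and too close to call in 5; the count holds this pair too.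

Where a further pair of the class comes in, the gap at B3LYP-D3(BJ)/def2-SVP is estimated as the gap at B3LYP/def2-SVP, plus or minus 0.5 kcal/mol in eight cases of ten; the barriers themselves move at least twice as far: 1.6 kcal/mol in the median against 0.3 kcal/mol; what is counted is how the change of level carries through a pair, not the error of either level.

This pair's gap moves by 0.4 kcal/mol, within the 0.5 kcal/mol that eight of ten keep; the order of the two holds, with the 4-nitrophenyl member the lower at B3LYP/def2-SVP as at B3LYP-D3(BJ)/def2-SVP.

How often such an estimate holds was counted on some computed cases of the class; for further cases it may hold less often.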